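`C[S@:8]([CH2:2][CH3:5])=[N:7]S(=O)(=O)c1ccccc1F`

A: S8 carries a methyl group and an ethyl group, and a double bond joins it to N7. In the ethyl group, C2 sits on sulfur and C5 is the far carbon, bearing H5. N7 bears a sulfonyl group with a fluorophenyl ring.

B: Show me the step.

A: As drawn: `C[S@:8]([CH2:2][CH3:5])=[N:7]S(=O)(=O)c1ccccc1F>>[CH2:5]=[CH2:2].C[S:8][NH:7]S(=O)(=O)c1ccccc1F`

B: What kind of step is that?

A: As drawn, from left to right, this step is a syn elimination of a sulfilimine over five centres, the nitrogen taking the beta hydrogen, giving an alkene and a sulfenamide.

B: And the bonds?

A: The H5-N7 bond forms, while H5-C5 and C2-S8 break. C5-C2 rises to a double bond.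

B: What would one have expected from those structures?

A: The forecaster reasoned that the sulfonyl group would make N7 a weaker base and push the barrier up. It judged that the C2-S8 bond would be relatively weak. It also thought that the sulfur-nitrogen bond would be weak and cheap to convert to a single bond. For the balance of the reaction, the forecaster weighed a carbon-sulfur and a carbon-hydrogen bond against a carbon-carbon pi bond and a nitrogen-hydrogen bond. It concluded that the electronic reaction energy should be moderately uphill.

B: Then fix the convention for the energies.

A: Here, barriers are counted from the reactant at its lowest located minimum; unless something else is named they are given in electronic energy, in the gas phase, at ωB97M-V/def2-TZVP//B3LYP-D3(BJ)/def2-SVP.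

B: How high is the saddle point?

A: The calculation finds a barrier in electronic energy above the reactant at its lowest located minimum at ωB97M-V/def2-TZVP//B3LYP-D3(BJ)/def2-SVP in the gas phase that comes to 36.4 kcal/mol. The blind forecast of 31.0 kcal/mol for the barrier in electronic energy above the reactant at its lowest located minimum at ωB97M-V/def2-TZVP//B3LYP-D3(BJ)/def2-SVP in the gas phase came out 5.4 kcal/mol too low.

B: What happens when the kind of energy changes?

A: Adding the vibrational ground state gives a barrier in electronic energy with zero-point energy above the reactant at its lowest located minimum at ωB97M-V/def2-TZVP//B3LYP-D3(BJ)/def2-SVP in the gas phase that comes to 32.7 kcal/mol. Enthalpy brings a barrier in enthalpy above the reactant at its lowest located minimum at ωB97M-V/def2-TZVP//B3LYP-D3(BJ)/def2-SVP in the gas phase that comes to 32.6 kcal/mol.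

B: And the free energy?

A: The free energy of activation is the free-energy difference between the saddle point and the reactant. The harmonic treatment yields a barrier in free energy (harmonic, 1 atm) above the reactant at its lowest located minimum at ωB97M-V/def2-TZVP//B3LYP-D3(BJ)/def2-SVP in the gas phase that comes to 32.4 kcal/mol. The Grimme treatment yields a barrier in free energy (low modes after Grimme, 1 atm) above the reactant at its lowest located minimum at ωB97M-V/def2-TZVP//B3LYP-D3(BJ)/def2-SVP in the gas phase that comes to 32.6 kcal/mol.

B: Does the standard state matter?

A: The harmonic figure becomes a barrier in free energy (harmonic, 1 M) above the reactant at its lowest located minimum at ωB97M-V/def2-TZVP//B3LYP-D3(BJ)/def2-SVP in the gas phase that comes to 32.4 kcal/mol. The Grimme figure becomes a barrier in free energy (low modes after Grimme, 1 M) above the reactant at its lowest located minimum at ωB97M-V/def2-TZVP//B3LYP-D3(BJ)/def2-SVP in the gas phase that comes to 32.6 kcal/mol.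

B: Now keep the geometries and vary the level.

A: The barrier in electronic energy above the reactant at its lowest located minimum in the gas phase, always with the saddle point and the minima on both sides as optimised at B3LYP-D3(BJ)/def2-SVP, comes to 25.0 kcal/mol at B3LYP-D3(BJ)/def2-SVP, 28.2 kcal/mol at B3LYP-D3(BJ)/6-31G(d), 30.9 kcal/mol at M06-2X/6-311+G(d,p), 35.2 kcal/mol at M06-2X/def2-TZVP and 36.4 kcal/mol at ωB97M-V/def2-TZVP.

B: And each one beside the level of the geometry?

A: Set against B3LYP-D3(BJ)/def2-SVP, B3LYP-D3(BJ)/6-31G(d)//B3LYP-D3(BJ)/def2-SVP raises the barrier, counted from the reactant at its lowest located minimum, by 3.2 kcal/mol, both in electronic energy in the gas phase. Set against B3LYP-D3(BJ)/def2-SVP, M06-2X/6-311+G(d,p)//B3LYP-D3(BJ)/def2-SVP raises the barrier, counted from the reactant at its lowest located minimum, by 5.9 kcal/mol, both in electronic energy in the gas phase. Set against B3LYP-D3(BJ)/def2-SVP, M06-2X/def2-TZVP//B3LYP-D3(BJ)/def2-SVP raises the barrier, counted from the reactant at its lowest located minimum, by 10.2 kcal/mol, both in electronic energy in the gas phase.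

B: Where does the step lead?

A: The path ends with a reaction energy of -0.2 kcal/mol in electronic energy between the minima at the two ends of the path at ωB97M-V/def2-TZVP//B3LYP-D3(BJ)/def2-SVP in the gas phase. The geometry's level gives a reaction energy of -8.3 kcal/mol in electronic energy between the minima at the two ends of the path at B3LYP-D3(BJ)/def2-SVP in the gas phase. The products show a reaction energy of 7.0 kcal/mol in electronic energy between the separate, relaxed molecules of the two sides at ωB97M-V/def2-TZVP//B3LYP-D3(BJ)/def2-SVP in the gas phase. The blind forecast of 10.0 kcal/mol for the reaction energy in electronic energy between the separate, relaxed molecules of the two sides at ωB97M-V/def2-TZVP//B3LYP-D3(BJ)/def2-SVP in the gas phase came out 3.0 kcal/mol too high.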